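The bonds to settle in `C#C[C@@H:5]1[CH:3]=[CH:7][CH2:4]1>>C#C/[CH:5]=[CH:3]/[CH:7]=[CH2:4]` are C5-C4, C5-C3, C7-C4 and C3-C7. What happens to each of them? C5-C4 breaks. C5-C3 rises to a double bond, C7-C4 rises to a double bond, and C3-C7 drops to a single bond. Does any bond form between atoms that were apart? No: the carbon skeleton keeps every link except C5-C4.

Now look at what you are opening. The reactant is a four-membered ring, and you can walk round it atom by atom: C5, C3, C7, C4, and back to C5. C3 and C7 share the ring's double bond and carry one hydrogen each. C4 is a methylene group. C5 carries one hydrogen and the ethynyl group, and with C3 and C4 as its other two neighbours it is a stereocentre as drawn.

What do you get when you cut C5-C4? The ring is gone and you have an open chain of six carbons. C4 keeps its two hydrogens and becomes a methylene end, with C7 as its one carbon neighbour. C5 is left with three neighbours, and the stereocentre is gone with the ring. The double bond between C5 and C3 is drawn trans, with the ethynyl group and C7 on opposite sides of it.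

Count the double bonds between the four labelled atoms: the reactant has one and the product has two. The triple bond of the ethynyl group stands in both structures as drawn, and no hydrogen changes its carbon. Reactant and product are isomers, and along the product chain the triple bond and the two double bonds are each separated by one single bond.

Each number in a solvent rests on single points at the gas-phase geometries, in electronic energy at B3LYP-D3(BJ)/def2-SVP, and is set against the gas phase; the barrier is counted from the minimum at the reactant end of the path; up to 0.5 kcal/mol counts as about the same. For this ring opening the calculation gives a barrier of 28.4 kcal/mol in the gas phase. In acetonitrile the conductor-like model raises the barrier by 0.2 kcal/mol and SMD raises it by 0.8 kcal/mol: the first counts as about the same as in the gas phase. In toluene the conductor-like model raises the barrier by 0.1 kcal/mol and SMD raises it by 0.7 kcal/mol: the first counts as about the same as in the gas phase. Acetonitrile and toluene leave the barrier about where the other does, 0.1 kcal/mol apart, both in the conductor-like model. Charges are IAO charges. The labelled atoms are C5, C3, C7 and C4, the ring atoms of the reactant as drawn, and at them C5-C4 breaks, C5-C3 and C7-C4 rise to double bonds, and C3-C7 drops to a single bond. The labelled atoms bear about as much charge, whatever its sign, at the transition state as at the reactant end of the path. Take 100 steps computed alike whose labelled atoms bear about as much charge, signs aside, at the transition state: acetonitrile in the conductor-like model lowers the barrier in 51 of them, leaves it about the same in 33 and raises it in 16; this step is among the 33 with about the same barrier; in SMD acetonitrile raises this step's barrier.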